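Start with what the forecaster could see: the structures, the bonds that change, the level, the medium and the question, and no number of the calculation. Here is the reaction, with its reacting atoms labelled: `O=C1c2cc(OCCC[N:1]3CC[C@H](O)C3)ccc2CCN1C.[CH2:4](C=C)[Br:6]>>C=C[CH2:4][N@@+:1]1(CCCOc2ccc3c(c2)C(=O)N(C)CC3)CC[C@H](O)C1.[Br-:6]`. What can you read off it? The substrate carries a five-membered ring with a hydroxyl group on it. Its ring nitrogen is N1, and C4 is the methylene carbon that bears Br6 in the allyl bromide. The N1-C4 bond forms, the C4-Br6 bond breaks, and the products are a cation with a positive formal charge on N1 and a bromide ion. In kind, the step is a displacement of halide from an alkyl halide by a tertiary amine.

How high should the barrier be? The forecaster reasoned that nothing around the two molecules would ease the separating charges, and it concluded that the step should cost energy. It expected bromide to be a good leaving group. It thought the neighbouring vinyl group should help at C4. It judged the compact ring nitrogen to be a strong nucleophile. The forecaster argued that the ring hydroxyl group could reach toward the departing bromine, and that the amide carbonyl and the aromatic system might add stabilisation if the flexible chain folded. The forecaster reasoned that this binding would directly reduce the barrier.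

And the two bonds at the saddle point? The forecaster expected C4-Br6 to be stretched clearly beyond its normal length. It expected N1-C4 to be noticeably longer than a finished ammonium bond. It reasoned that the help from the vinyl group and the hydroxyl group would leave the nitrogen slightly less close than in an unassisted system.

Now to the calculation. A neural network potential named OrbMol v2 yielded both energies and geometries. Barriers start from the separated molecules, as gas-phase electronic energy, where nothing else is named. So how high is it? You get a barrier that comes to 14.9 kcal/mol. The blind guess of 11.0 kcal/mol for the barrier lies 3.9 kcal/mol under the calculated value. The barrier is that of a single starting conformer.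

Next, the bonding at the saddle point. Wiberg bond orders and charges come from GFN2-xTB. There the computation finds an N1-C4 bond order of 0.34 at the saddle and a C4-Br6 bond order of 0.44.

What about the distances? For the breaking bond, the optimised structures have a C4-Br6 distance of 1.96 Å at the reactant end of the path and C4-Br6 measuring 2.59 Å at the saddle. The forecast of 2.47 Å for C4-Br6 is 0.12 Å shorter than the calculated value. For the forming bond, you see N1-C4 measuring 1.52 Å at the end of the path and N1-C4 measuring 2.02 Å at the saddle point. The guess of 2.10 Å for N1-C4 is 0.08 Å longer than the calculated value. The potential was fitted to ωB97M-V in def2-TZVPD.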